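In `[H]/N=[C:1](/C)[N:5](C)N/[C:3](C)=[N:7]/[H]>>[H]/N=[C:1](/C)[NH:7][C@@:3]1(C)N[N:5]1C`, a methyl group sits on each of C1, N5 and C3. C1 also carries a double bond to a terminal nitrogen with one hydrogen, and a single bond to N5. C3 carries a double bond to N7, which has one hydrogen of its own, and a single bond to a further nitrogen. That further nitrogen has one hydrogen and is bonded directly to N5, so the reactant is an open chain in which a nitrogen-nitrogen bond links the two carbon centres C1 and C3. The step turns this one molecule into an isomer, and neither side carries a formal charge. Its class: steps of two public data sets, computed anew, in which bonds between the same elements form, break and change their order in the same pattern.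

Four bonds change in the step, and all four lie among C1, N5, C3 and N7. In the reactant N5 and C3 stand one nitrogen apart, and the new bond N5-C3 forms across that nitrogen. C1-N7 is the second new bond, and N5-C1 breaks. C3-N7 drops to a single bond. The unit made up of C1, its methyl group and its terminal nitrogen is therefore bonded to N7 in place of N5. The nitrogen-nitrogen bond stays in place, and each hydrogen stays on the nitrogen that carries it in the reactant. At the saddle point C1, N5, C3 and N7 make up a ring of four atoms. The product `[H]/N=[C:1](/C)[NH:7][C@@:3]1(C)N[N:5]1C` holds a new ring of three atoms: C3, N5 and the nitrogen between them. C3 is now a stereocentre as drawn, bearing its methyl group, both ring nitrogens and N7, and N7 bridges C3 and C1.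

Counted from the minimum at the reactant end of the path: electronic energies, gas phase, geometries from B3LYP-D3(BJ)/def2-SVP throughout. From M06-2X/def2-TZVP to ωB97M-V/def2-TZVP this step's barrier goes from 73.3 kcal/mol to 72.8 kcal/mol: by -0.5 kcal/mol. Eight of ten of the 101 steps of its class computed alike show a move between -1.9 kcal/mol and +0.4 kcal/mol, with a median of -0.8 kcal/mol: this step lies inside that span. A next step of this class computed alike: its barrier at M06-2X/def2-TZVP plus the class's median, give or take 1.2 kcal/mol, is what to expect at ωB97M-V/def2-TZVP: it held in eight of ten or more of these steps. For this step the sum is 72.5 kcal/mol and the barrier at ωB97M-V/def2-TZVP 72.8 kcal/mol: 0.3 kcal/mol apart, within the allowance; without the median added the miss is 0.5 kcal/mol; this step is one of the 101 steps counted.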